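`CC[c:8]1[n:9][n:6](C2CC2)[c:3](=O)[o:2]1`

A: An ethyl group sits on C8 and a cyclopropyl group sits on N6. C3 carries a carbonyl oxygen and is bonded to O2. N9 stands between C8 and N6 in the ring.

B: What does the whole step look like as drawn?

A: `CC[c:8]1[n:9][n:6](C2CC2)[c:3](=O)[o:2]1>>CC[C:8]#[N+:9][N-:6]C1CC1.O=[C:3]=[O:2]`

As drawn, from left to right, this step is a loss of carbon dioxide from a 1,3,4-oxadiazol-2(3H)-one to a nitrile imine.

B: Which bonds have to go?

A: C8-O2 breaks and N6-C3 breaks. The ring opens into two molecules, with C3 and O2 leaving as carbon dioxide. The ethyl group stays on C8 and the cyclopropyl group stays on N6 in the other fragment.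

B: What would one expect from the structures alone, before any energy?

A: The forecaster thought the ring carried some stabilization of its own. The forecaster judged carbon dioxide to be a very stable product. It reasoned that the nitrile imine was a high-energy dipole with its charge separation only partly relieved. The forecaster concluded that the products should lie above the reactant in electronic energy. The forecaster argued that the barrier had to exceed that reaction energy.

B: Then how high is the climb, and how is it counted?

A: Unless something else is named, barriers are counted from the reactant at its lowest located minimum and given in electronic energy, in the gas phase, at ωB97M-V/def2-TZVP//B3LYP-D3(BJ)/def2-SVP. The calculation arrives at a 60.5 kcal/mol barrier at ωB97M-V/def2-TZVP//B3LYP-D3(BJ)/def2-SVP in the gas phase, in electronic energy, above the reactant at its lowest located minimum. The blind forecast of 46.0 kcal/mol for the barrier in electronic energy above the reactant at its lowest located minimum at ωB97M-V/def2-TZVP//B3LYP-D3(BJ)/def2-SVP in the gas phase was 14.5 kcal/mol too low.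

B: From where else can the count start?

A: The calculation also offers a 60.5 kcal/mol barrier at ωB97M-V/def2-TZVP//B3LYP-D3(BJ)/def2-SVP in the gas phase, in electronic energy, above the minimum at the reactant end of the path.

B: Does the number depend on the method?

A: Level after level on the same structures (the saddle point and the minima on both sides, from B3LYP-D3(BJ)/def2-SVP), the barrier in electronic energy above the reactant at its lowest located minimum in the gas phase reads 54.6 kcal/mol at B3LYP-D3(BJ)/def2-SVP, 55.7 kcal/mol at B3LYP-D3(BJ)/6-31G(d), 51.8 kcal/mol at B3LYP-D3(BJ)/def2-TZVP, 61.5 kcal/mol at ωB97X-D/def2-SVP and 60.5 kcal/mol at ωB97M-V/def2-TZVP.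

B: Keep the functional and change only the basis set: what then?

A: Going from B3LYP-D3(BJ)/def2-SVP to B3LYP-D3(BJ)/6-31G(d)//B3LYP-D3(BJ)/def2-SVP, in electronic energy in the gas phase, raises the barrier, counted from the reactant at its lowest located minimum, by 1.1 kcal/mol.

B: And the other basis set?

A: Going from B3LYP-D3(BJ)/def2-SVP to B3LYP-D3(BJ)/def2-TZVP//B3LYP-D3(BJ)/def2-SVP, in electronic energy in the gas phase, lowers the barrier, counted from the reactant at its lowest located minimum, by 2.8 kcal/mol.

B: Now the functional, on the same basis set?

A: Going from B3LYP-D3(BJ)/def2-SVP to ωB97X-D/def2-SVP//B3LYP-D3(BJ)/def2-SVP, in electronic energy in the gas phase, raises the barrier, counted from the reactant at its lowest located minimum, by 6.9 kcal/mol.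

B: Where does the step lead?

A: The step shows a reaction energy of 41.5 kcal/mol at B3LYP-D3(BJ)/def2-SVP in the gas phase, in electronic energy, between the minima at the two ends of the path. The path carries a reaction energy of 47.8 kcal/mol at ωB97M-V/def2-TZVP//B3LYP-D3(BJ)/def2-SVP in the gas phase, in electronic energy, between the minima at the two ends of the path. The two sides show a reaction energy of 52.3 kcal/mol at ωB97M-V/def2-TZVP//B3LYP-D3(BJ)/def2-SVP in the gas phase, in electronic energy, between the separate, relaxed molecules of the two sides. As for the products' side, the blind forecast of 30.0 kcal/mol for the reaction energy in electronic energy between the separate, relaxed molecules of the two sides at ωB97M-V/def2-TZVP//B3LYP-D3(BJ)/def2-SVP in the gas phase was 22.3 kcal/mol too low.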